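`CC(C)(C)O[C:7]1=[CH:8][C@H:3](C)[N:1]=[N:5][CH2:6]1>>CC(C)(C)O[C:7](/[CH:8]=[CH:3]\C)=[CH2:6].[N:5]#[N:1]`

`COC(OC)[C:7]1=[CH:8][C@@H:3](C)[N:1]=[N:5][CH2:6]1>>COC(OC)[C:7](/[CH:8]=[CH:3]\C)=[CH2:6].[N:1]#[N:5]`

The two reactions drawn here belong to one class: read from left to right, each is a retro-Diels-Alder loss of dinitrogen from a 3,6-dihydropyridazine to a diene.

In the tert-butoxy member and the dimethoxymethyl member alike, the reactant is a six-membered ring of C7, C8, C3, N1, N5 and C6, with one double bond between C7 and C8 and another between N1 and N5. C3 carries a methyl group, and C6 is a methylene. The reaction opens this ring at two places: C3-N1 breaks and C6-N5 breaks. The drawing shows no new bond between atoms that were apart. Along the carbon chain, C3-C8 rises to a double bond, C7-C6 rises to a double bond, and C8-C7 drops to a single bond. N1 and N5 leave as dinitrogen, their drawn double bond now triple.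

The one group that is changed stands on C7. In the tert-butoxy member it is attached to C7 through its oxygen; in the dimethoxymethyl member it is attached through its central carbon, which bears two methoxy groups and a hydrogen. C7 is an end of both C7-C6 and C8-C7, and it is bonded to C6, one of the two carbons whose bonds to nitrogen break. The products of each reaction are dinitrogen and an open-chain diene with C6 as a terminal methylene, the varied group on C7 and the methyl group on C3.

The geometries come from B3LYP-D3(BJ)/def2-SVP for both levels; electronic energy and the gas phase hold for every barrier here; no lower barrier is named where the two lie within 1.0 kcal/mol; a barrier means, for both members, the height above the reactant at its lowest located minimum. At B3LYP-D3(BJ)/def2-SVP the calculation gives 13.6 kcal/mol for the tert-butoxy member and 13.7 kcal/mol for the dimethoxymethyl member; with 0.1 kcal/mol between the two, the barriers are too close to call. At B3LYP-D3(BJ)/def2-TZVP, the tert-butoxy member has a barrier of 11.7 kcal/mol and the dimethoxymethyl member one of 12.9 kcal/mol: the tert-butoxy member has the lower one, by 1.2 kcal/mol. The tert-butoxy member's barrier moves by -1.9 kcal/mol from B3LYP-D3(BJ)/def2-SVP to B3LYP-D3(BJ)/def2-TZVP, the dimethoxymethyl member's by -0.8 kcal/mol; with its sign, as the dimethoxymethyl member's barrier less the tert-butoxy member's, the gap reads +0.1 kcal/mol and then +1.2 kcal/mol: a move of 1.1 kcal/mol. Over 315 counted pairs, made of 253 reactions of this class, by size, the median move is 1.6 kcal/mol for a barrier and 0.3 kcal/mol for a gap, and eight gaps of ten move by 0.7 kcal/mol or less; where the gap is called at B3LYP-D3(BJ)/def2-SVP, in 144 pairs, the order holds at B3LYP-D3(BJ)/def2-TZVP in 123, turns in none and is too close to call in 21; the count holds this pair too. When a further pair of the class is taken up, the gap at B3LYP-D3(BJ)/def2-TZVP is estimated as the gap at B3LYP-D3(BJ)/def2-SVP, plus or minus 0.7 kcal/mol in eight cases of ten; a single barrier is another matter: its median move, 1.6 kcal/mol, is at least twice the gap's, 0.3 kcal/mol; none of these numbers says how accurate either level is. This pair's gap moves by 1.1 kcal/mol, beyond the 0.7 kcal/mol that eight of ten keep; too close to call at B3LYP-D3(BJ)/def2-SVP, the pair's order is called at B3LYP-D3(BJ)/def2-TZVP: the tert-butoxy member has the lower barrier.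

How often such an estimate holds was counted on some computed cases of the class; for further cases it may hold less often.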